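Read from the left of `C[O:9][CH2:6][C@@H:1](C)C#N>>C[O+:9]=[CH-:6].C[CH2:1]C#N`, a methoxy group sits on the methylene carbon C6, and the neighbouring carbon C1 carries a cyano group, a methyl group and one hydrogen. What changes in this step is this: a carbon-hydrogen bond forms, a carbon-carbon bond breaks, a carbon-hydrogen bond breaks and a carbon-oxygen single bond becomes a double bond; the class of this step holds steps that start from one molecule, taken from two public data sets and computed anew, that share one pattern of such changes with it. In the steps of one class the same bonds change and the same ones share an atom; the members have at most 10 non-hydrogen atoms.

The starting material is an open-chain nitrile with seven non-hydrogen atoms and no ring. O9 links a methyl group to C6, and C6 bears two hydrogens, H6 and a second one. C1 holds four different groups, C6 among them, and is a stereocentre as drawn. In this step one molecule gives two. C6-C1 breaks, and this separates the carbon bearing the oxygen from the carbon bearing the cyano group. C6-H6 breaks and C1-H6 forms, so the hydrogen that C6 gives up is the one that C1 receives. O9-C6 rises to a double bond. At the saddle point C1, C6 and H6 form a three-membered ring, and O9 lies outside it. One product is propanenitrile, where C1 now bears two hydrogens and is no stereocentre. In the other product, C6 bears one hydrogen and a formal minus charge, and O9 bears a formal plus charge.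

In this class one molecule passes through the saddle point; its barriers here are measured from the minimum at the reactant end of the path, at B3LYP-D3(BJ)/def2-SVP, on that level's own geometries and harmonic frequencies, the gas ideal at 1 atm, 298.15 K. To the electronic barrier are added the changes in zero-point energy and thermal enthalpy and the entropy term, which is minus the temperature times the change in entropy. This step's barrier is 79.0 kcal/mol in electronic energy and 72.0 kcal/mol in free energy: a correction of -7.0 kcal/mol. Four in five of 199 counted steps of the class show a correction from -6.1 kcal/mol to -3.2 kcal/mol, median -4.2 kcal/mol; this step's correction lies under that range. For a further step of the class: its electronic barrier less 4.2 kcal/mol, margin 1.9 kcal/mol: enough in at least four of five counted steps. Tried on this step: 79.0 kcal/mol with 4.2 kcal/mol taken off comes to 74.8 kcal/mol; the calculation gives 72.0 kcal/mol: 2.8 kcal/mol off, outside the margin. With the geometries unchanged, a better level, ωB97M-V/def2-TZVP, gives this step an electronic barrier of 86.1 kcal/mol.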